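Bonds that change in `C1CC1[N+:2](=[CH2:9])[O-:1].CO[C:3]#[CH:8]>>CO[C:3]1=[CH:8][O:1][N:2](C2CC2)[CH2:9]1`: C9-C3 and O1-C8 form. C9-N2 drops to a single bond. C3-C8 drops to a double bond. N2-O1 is drawn single on both sides.

Now the partners. The nitrone `[CH2:9]=[N+:2]([O-:1])C1CC1` has N2 bonded to three groups: O1, the methylene carbon C9 through a double bond, and a cyclopropyl group. N2 bears the formal plus charge and O1 the formal minus charge. So C9, N2 and O1 make a chain of three atoms with N2 in the middle, and its two ends, C9 and O1, are the atoms that pick up new bonds.

The alkyne `[CH:8]#[C:3]OC` is terminal: C8 carries the hydrogen, and C3 carries the methoxy group through its oxygen. It brings a unit of two carbons. Matching the ends as drawn, C9 bonds to C3, the carbon with the methoxy group, and O1 bonds to C8, the carbon with the hydrogen.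

Count round the product `CO[C:3]1=[CH:8][O:1][N:2](C2CC2)[CH2:9]1`: C3, C8, O1, N2, C9 and back to C3, a ring of five atoms. The double bond of that ring lies between C3 and C8. N2 is neutral as drawn, with three single bonds, to O1, to C9 and to the cyclopropyl group, and O1 is neutral with two single bonds. The formal charges of the nitrone are gone. The three-membered ring of the cyclopropyl group has no bond that changes as drawn.

All of this is one step, with one saddle point between the two partners and the product. How high is that saddle point?

Each number in a solvent rests on single points at the gas-phase geometries, in electronic energy at B3LYP-D3(BJ)/def2-SVP, and is set against the gas phase; the barrier is counted from the complex of the two partners; up to 0.5 kcal/mol counts as about the same.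

At the saddle point the reacting atoms O1, N2, C3, C8 and C9 form a ring of five atoms.

For this step the calculation finds a barrier of 15.8 kcal/mol in the gas phase.

With the conductor-like model, acetonitrile raises the barrier by 2.2 kcal/mol; toluene raises it by 1.2 kcal/mol.

The methoxy group stays on C3 on both sides of the arrow.

With SMD, acetonitrile raises the barrier by 1.4 kcal/mol; toluene raises it by 0.5 kcal/mol: the second counts as about the same as in the gas phase.

The cyclopropyl group stays on N2 on both sides as well.

The two continuum models part most for acetonitrile: SMD gives a barrier 0.8 kcal/mol lower than the conductor-like model.

C8 keeps its hydrogen and C9 its two hydrogens.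

The charges are IAO charges.

The labelled atoms are O1 and N2 of the nitrone, its methylene carbon C9, and the two alkyne carbons C3 and C8: at them C9-C3 and O1-C8 form, C9-N2 drops to a single bond and C3-C8 drops to a double bond.

At the transition state the labelled atoms bear 0.29 e less charge, signs aside, than at the reactant end of the path.

In every 100 steps computed alike whose labelled atoms bear over 0.10 e less charge, signs aside, at the transition state, acetonitrile in the conductor-like model lowers the barrier in 31, raises it in 33 and leaves it about the same in 36: this step belongs to the 33 with the higher barrier; in SMD acetonitrile raises this step's barrier.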